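`O=[C:9]1[CH:3]=[C:7](Cl)[C@@H:4]1F>>O=[C:9]=[CH:3]/[C:7](Cl)=[CH:4]/F`

`O=[C:9]1[CH:3]=[C:7](Cl)[C@@H:4]1Oc1ccccc1>>O=[C:9]=[CH:3]/[C:7](Cl)=[CH:4]/Oc1ccccc1`

The pair shown is made of two reactions of a single class: each time, from left to right as drawn, an electrocyclic ring opening of a cyclobutenone to a vinylketene.

The two reactions differ in a single group: the fluoro member carries a fluorine atom on C4, and the phenoxy member carries a phenoxy group, bound to C4 through its oxygen atom. The left-hand side of each reaction is a four-membered carbocycle with one carbonyl group. Its ring atoms run C9, C3, C7, C4 and back to C9; C9 is the carbonyl carbon, C3-C7 is the ring double bond, and C7 bears chlorine. The right-hand side of each reaction is an open chain: a ketene unit of oxygen, C9 and C3 in a row, joined through C3 to C7 and on to C4. In both members, C9-C4 breaks and the ring is gone. C9-C3 rises to a double bond, and C9 carries two double bonds, one to oxygen and one to C3. C7-C4 rises to a double bond. C3-C7 drops to a single bond. The changed group stands on C4 on both sides, directly on an atom whose bonds change: on the left C4 is an end of C9-C4, on the right an end of the double bond C7-C4. In the phenoxy member, the phenyl ring is attached to the oxygen atom on C4.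

The same structures, those optimised in the gas phase, are used in both media; two reaction energies within 1.0 kcal/mol of each other are too close to call; otherwise the more negative one is named as the lower; the four reaction energies are electronic energies, computed at B3LYP-D3(BJ)/def2-SVP; both reaction energies are defined alike: the difference between the reactant and the product, each at its lowest located minimum, with the left-hand side subtracted.

Taken in the gas phase, the reaction energy is -3.4 kcal/mol in the fluoro member's case and -3.6 kcal/mol in the phenoxy member's, 0.2 kcal/mol from each other: no lower member is named.

The fluoro member has a reaction energy of -1.9 kcal/mol in a conductor-like polarizable continuum model of acetonitrile, the phenoxy member one of -3.1 kcal/mol, so that the phenoxy member lies 1.2 kcal/mol lower.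

Subtracting the fluoro member's reaction energy from the phenoxy member's gives the energy of a formal exchange: the phenoxy member's reaction forwards, the fluoro member's backwards.

Between the gas phase and the conductor-like model of acetonitrile the shifts in reaction energy are +1.5 kcal/mol for the fluoro member, +0.5 kcal/mol for the phenoxy member; that takes the difference from -0.2 kcal/mol to -1.2 kcal/mol: a change of 1.0 kcal/mol.

In this class, where 275 pairs of 256 reactions are counted, the median sizes are 1.8 kcal/mol for the shift of a reaction energy and 0.5 kcal/mol for the change of a difference; in eight pairs out of ten the change stays at 1.0 kcal/mol or less; ranking is possible in the gas phase for 198 pairs: in the conductor-like model of acetonitrile the ranking comes out the same in 184, opposite in none, too close to call in 14; this pair is one of the pairs counted for the class.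

For a pair of the class that was not counted, no correction is applied: the difference in the gas phase is taken over in the conductor-like model of acetonitrile, and eight times out of ten that misses by 1.0 kcal/mol or less; the lower member stays the lower in 184 of 198 pairs that can be ranked; single reaction energies are shifted at least twice as much, 1.8 kcal/mol against 0.5 kcal/mol in the median; whether the continuum model is right in itself, these counts do not say.

This pair: a change of 1.0 kcal/mol in the difference, within the 1.0 kcal/mol that covers eight pairs in ten; in the gas phase no lower member can be named, while in the conductor-like model of acetonitrile the phenoxy member lies lower.

How often such an estimate holds was counted on some computed cases of the class; for further cases it may hold less often.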